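`c1ccc([C@@H:3]([O:9][CH:7]=[CH2:6])[CH:2]=[CH2:8])nc1`

The bond to make is C6-C8 and the bond to break is O9-C3, in `c1ccc([C@@H:3]([O:9][CH:7]=[CH2:6])[CH:2]=[CH2:8])nc1>>c1ccc(/[CH:3]=[CH:2]\[CH2:8][CH2:6][CH:7]=[O:9])nc1`. The step drawn here, read from left to right, is a Claisen-type [3,3]-sigmatropic rearrangement of an allyl vinyl or allyl aryl ether, sulfide or amine.

The reactant is an ether with two arms on one oxygen, O9. On one side O9 is bonded to C7, and C7 carries one hydrogen and a double bond to C6, a methylene end. On the other side O9 is bonded to C3, the stereocentre of the molecule. C3 carries one hydrogen, C2 and the pyridine ring, which it joins at the ring carbon next to nitrogen. C2 carries one hydrogen and a double bond to C8, again a methylene end. Beyond the chain, C2, C6, C7 and C8 carry hydrogen alone, and the pyridine ring is the one substituent on the reacting atoms. No bond of that ring changes, and no hydrogen moves. The two methylene ends, C6 and C8, are the atoms that meet. At the saddle point of the calculation, C3, C2, C8, C6, C7 and O9 form a ring of six atoms, a boat.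

The product is an open-chain aldehyde with the pyridine ring at one end. C6-C8 is the new bond, and it links two methylene carbons. C7-O9 rises to a double bond, C7 keeps its one hydrogen as the aldehyde carbon, and C6-C7 drops to a single bond. C3-C2 rises to a double bond and C2-C8 drops to a single bond. C3 is no longer a stereocentre: it bears one hydrogen and the pyridine ring, and across the new double bond that ring and C8 stand cis, as drawn.

Counted from the reactant at its lowest located minimum: electronic energies, gas phase, geometries from B3LYP-D3(BJ)/def2-SVP throughout. From M06-2X/def2-TZVP to ωB97M-V/def2-TZVP this step's barrier goes from 38.9 kcal/mol to 37.5 kcal/mol: by -1.4 kcal/mol. The 2,091 steps of its class computed alike show -1.1 kcal/mol in the median for that change, eight of ten between -1.6 kcal/mol and -0.2 kcal/mol: this step lies inside that span. What to allow for on a next step of this class computed alike: 0.9 kcal/mol around the barrier at M06-2X/def2-TZVP with the class's median added, as in eight of ten or more of these steps. This step's own sum, 37.8 kcal/mol, misses its barrier at ωB97M-V/def2-TZVP by 0.3 kcal/mol: within the allowance.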